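On seeing `CC1=C(N)[N:3]=[CH:7][CH2:5]C1>>C/C(C[CH3:5])=C(\N)[N+:3]#[C-:7]`, the forecaster thought of a fragmentation. The forecaster pictured the ring carbon C7 being expelled as the carbon of an isocyanide.

The drawing shows what has to move. The ring has six atoms, and C7 carries H7, a double bond to N3 and a single bond to C5. The product has no ring. There C5 is the methyl end of an ethyl group, and C7 is bound to N3 alone, by a triple bond with a formal positive charge on N3 and a formal negative charge on C7. So C5-H7 forms, while C7-H7 and C5-C7 break, and both of the breaking bonds belong to C7.

The forecaster reasoned that this was the reverse of an isocyanide inserting into a carbon-hydrogen bond. The forecaster argued that two strong single bonds at C7 would be given up for one new carbon-hydrogen bond and one weak extra pi bond. The forecaster mistakenly thought that the open product should also lose the conjugation of the ring, but the carbon-carbon double bond stays conjugated with the isocyanide. The amino group and the remaining enamine were thought to offer some compensation. The forecaster concluded that the reaction should be clearly uphill, and that the transition state should therefore be late. With C5-C7 largely broken, H7 should stand past the midpoint and bridge the two carbons. The barrier was expected to lie clearly above the cost of the reaction, since the reverse insertion into an unactivated carbon-hydrogen bond should itself be demanding. The forecaster expected C5-C7 to be stretched far beyond a single bond and C5-H7 to be still somewhat long.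

What does the energy profile look like? Barriers are counted from the minimum at the reactant end of the path; unless something else is named they are given in electronic energy, in the gas phase, at ωB97M-V/def2-TZVP//B3LYP-D3(BJ)/def2-SVP. The calculation assigns the ring opening a reaction energy of 20.5 kcal/mol in electronic energy between the minima at the two ends of the path at ωB97M-V/def2-TZVP//B3LYP-D3(BJ)/def2-SVP in the gas phase. Crossing the saddle point requires a barrier in electronic energy above the minimum at the reactant end of the path at ωB97M-V/def2-TZVP//B3LYP-D3(BJ)/def2-SVP in the gas phase that comes to 92.1 kcal/mol. The blind forecast of 62.0 kcal/mol for the barrier in electronic energy above the minimum at the reactant end of the path at ωB97M-V/def2-TZVP//B3LYP-D3(BJ)/def2-SVP in the gas phase lies 30.1 kcal/mol under the calculated value.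

The optimised saddle point carries a single imaginary frequency of 1413i cm-1. Within that mode, C5-H7 makes up 92% of the stretching of the three forming and breaking bonds in the imaginary mode, while C7-H7 makes up 4% of the stretching of the three forming and breaking bonds in the imaginary mode and C5-C7 makes up 3% of the stretching of the three forming and breaking bonds in the imaginary mode.

Now the geometry, beginning with the ring bond that is cut. The path takes it from C5-C7 measuring 1.51 Å at the reactant end of the path to C5-C7 measuring 2.13 Å at the transition state. The forecast of 2.20 Å for C5-C7 is 0.07 Å longer than the calculated value and counts as a hit.

Next comes the hydrogen. For its old bond the path offers C7-H7 measuring 1.10 Å at the reactant end of the path and then C7-H7 measuring 1.11 Å at the transition state. Against C5-H7 measuring 1.10 Å at the product end of the path, the new bond stands at C5-H7 measuring 1.67 Å at the transition state. The forecast of 1.45 Å for C5-H7 is 0.22 Å shorter than the calculated value.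

How far has each bond come at the saddle point? For this question, the bond orders are of Wiberg's kind, in the IAO basis and the charges are IAO charges, at B3LYP-D3(BJ)/def2-SVP. The three bonds that form or break appear as C5-H7 with a bond order of 0.12 at the transition state, C7-H7 with a bond order of 0.79 and C5-C7 with a bond order of 0.67. The link to nitrogen appears as C7-N3 with a bond order of 2.10.

The charges on the three atoms around the moving hydrogen can be read in pairs. The carbon that is expelled goes from C7 with a charge of 0.04 e at the reactant end of the path to C7 with a charge of -0.08 e at the transition state. The hydrogen itself goes from H7 with a charge of 0.13 e at the reactant end of the path to H7 with a charge of 0.25 e at the transition state. The receiving carbon goes from C5 with a charge of -0.27 e at the reactant end of the path to C5 with a charge of -0.36 e at the transition state.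

The bond orders also give the progress of each bond. Along the path the bonds change in one stage. C5-H7 has made 13% of its change in bond order at the transition state, C7-H7 has made 16% of its change in bond order, and C5-C7 has made 34% of its change in bond order. Set side by side, at the transition state, C5-H7 is less advanced than C5-C7, and at the transition state, C7-H7 is less advanced than C5-C7. On average the three forming and breaking bonds stand at 21% of their change in bond order at the transition state. The blind forecast that the transition state would be late does not hold: the saddle point is early.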